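How far is the barrier of this step corrected, and what margin do I keep on a further step of its class?

Here is the step as drawn: `Br[C:5]([CH:9]=[CH2:3])=[CH2:2].O=C[C:8](Br)=[CH2:6]>>O=C[C@@:8]1(Br)[CH2:2][C:5](Br)=[CH:9][CH2:3][CH2:6]1`. As drawn, from left to right, this step is a Diels-Alder reaction.

The diene is `[CH2:3]=[CH:9][C:5](=[CH2:2])Br`, a chain of four carbons, C2, C5, C9 and C3, with C2 and C3 as its two methylene ends. A bromine sits on C5, right next to the reacting atom C2, and C9 carries one hydrogen. The dienophile is `[CH2:6]=[C:8](Br)C=O`. Its double bond is C6-C8: C6 is a methylene end, and C8 bears a bromine and a formyl group.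

Two bonds form, C3-C6 and C2-C8. C5-C2, C3-C9 and C6-C8 each drop to a single bond, and C9-C5 rises to a double bond. The product `O=C[C@:8]1(Br)[CH2:6][CH2:3][CH:9]=[C:5](Br)[CH2:2]1` has a new six-membered ring, with C8 now a stereocentre bound to C2 and C6, and with C2, C3 and C6 as methylene groups.

One level throughout, B3LYP-D3(BJ)/def2-SVP, gas phase, geometries and harmonic frequencies included; in this class two molecules meet at the saddle point; each barrier is taken from the separated molecules. The path computed for this step runs through the exo saddle point, though the endo one is lower in energy. Zero-point energy is what a molecule's vibrations keep at absolute zero; a barrier takes in its change from starting point to saddle point. A correction of +1.6 kcal/mol leads from this step's barrier of 9.7 kcal/mol in electronic energy to 11.3 kcal/mol with zero-point energy. In the 3,922 steps counted for this class the median correction is +1.7 kcal/mol, four in five from +1.3 kcal/mol to +2.1 kcal/mol; this step's correction lies inside that range. With 1.7 kcal/mol added, the electronic barrier met the barrier with zero-point energy within 0.4 kcal/mol in at least four of five counted steps; the same serves for a further step of the class. 9.7 kcal/mol plus 1.7 kcal/mol makes 11.4 kcal/mol; computed: 11.3 kcal/mol; the gap, 0.1 kcal/mol, lies inside the margin.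

How often such an estimate holds was counted on some computed cases of the class; for further cases it may hold less often.

B3LYP-D3(BJ)/def2-SVP puts this step's electronic barrier too low: on the same geometries ωB97M-V/def2-TZVP gives 17.5 kcal/mol.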